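`C[C@@:7](c1ccccc1F)([CH2:3][CH:2]=[CH2:8])[CH:5]=[CH2:4]`

Look first at C7 as drawn. It carries a methyl group and a fluorophenyl ring, and it is bonded to C3 of an allyl arm and to C5 of a vinyl arm. The far ends of those arms, C8 and C4, are methylene ends. Here is the step: `C[C@@:7](c1ccccc1F)([CH2:3][CH:2]=[CH2:8])[CH:5]=[CH2:4]>>C/[C:7](c1ccccc1F)=[CH:5]\[CH2:4][CH2:8][CH:2]=[CH2:3]`. As drawn, from left to right, this step is a Cope rearrangement. Which bonds change? C8-C4 forms and C3-C7 breaks. C7-C5 rises to a double bond, C2-C3 rises to a double bond, C8-C2 drops to a single bond, and C5-C4 drops to a single bond. At the transition state the reacting atoms form a ring of six atoms, in the chair shape.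

What would you predict from these structures alone? The forecaster reasoned that the quaternary carbon would weaken C3-C7. It reasoned that the aryl ring would stabilise radical-like character developing at C7. The forecaster expected a barrier lowered by both effects. The new alkene should be trisubstituted and conjugated with the ring. The forecaster expected that alkene and the loss of the quaternary centre to make the step clearly exothermic.

How high is the climb? First fix the convention: energies are given in electronic energy at ωB97M-V/def2-TZVP//B3LYP-D3(BJ)/def2-SVP in the gas phase and a barrier is counted from the reactant at its lowest located minimum, unless something else is named. The calculation gives the step a barrier of 36.5 kcal/mol in electronic energy above the reactant at its lowest located minimum at ωB97M-V/def2-TZVP//B3LYP-D3(BJ)/def2-SVP in the gas phase. As for the height of the climb, the blind forecast of 29.0 kcal/mol for the barrier in electronic energy above the reactant at its lowest located minimum at ωB97M-V/def2-TZVP//B3LYP-D3(BJ)/def2-SVP in the gas phase proved 7.5 kcal/mol too low.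

Now go through the kinds of energy. Bring in zero-point energy and the step stands at a barrier of 35.8 kcal/mol in electronic energy with zero-point energy above the reactant at its lowest located minimum at ωB97M-V/def2-TZVP//B3LYP-D3(BJ)/def2-SVP in the gas phase. Enthalpy comes next, with a barrier of 35.2 kcal/mol in enthalpy above the reactant at its lowest located minimum at ωB97M-V/def2-TZVP//B3LYP-D3(BJ)/def2-SVP in the gas phase. The harmonic treatment of free energy brings a barrier of 37.3 kcal/mol in free energy (harmonic, 1 atm) above the reactant at its lowest located minimum at ωB97M-V/def2-TZVP//B3LYP-D3(BJ)/def2-SVP in the gas phase. Change the standard state and you find a barrier of 37.3 kcal/mol in free energy (harmonic, 1 M) above the reactant at its lowest located minimum at ωB97M-V/def2-TZVP//B3LYP-D3(BJ)/def2-SVP in the gas phase. The treatment of low modes after Grimme places each vibration's entropy between that of a harmonic oscillator and that of a free rotor, the softer the vibration the closer to the rotor, while zero-point energy and enthalpy stay harmonic. With that treatment you have a barrier of 36.7 kcal/mol in free energy (low modes after Grimme, 1 atm) above the reactant at its lowest located minimum at ωB97M-V/def2-TZVP//B3LYP-D3(BJ)/def2-SVP in the gas phase. Change the standard state again and you reach a barrier of 36.7 kcal/mol in free energy (low modes after Grimme, 1 M) above the reactant at its lowest located minimum at ωB97M-V/def2-TZVP//B3LYP-D3(BJ)/def2-SVP in the gas phase.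

From where did we count? Every one of those values starts at the reactant's lowest minimum. The minimum at the reactant end of the path is a starting point of its own, and from there you get a barrier of 34.6 kcal/mol in electronic energy above the minimum at the reactant end of the path at ωB97M-V/def2-TZVP//B3LYP-D3(BJ)/def2-SVP in the gas phase.

Where does the step lead? The geometry level shows a -7.3 kcal/mol reaction energy in electronic energy between the minima at the two ends of the path at B3LYP-D3(BJ)/def2-SVP in the gas phase. The path ends with a -4.9 kcal/mol reaction energy in electronic energy between the minima at the two ends of the path at ωB97M-V/def2-TZVP//B3LYP-D3(BJ)/def2-SVP in the gas phase. Next comes a -3.7 kcal/mol reaction energy in electronic energy between the reactant and the product, each at its lowest located minimum at ωB97M-V/def2-TZVP//B3LYP-D3(BJ)/def2-SVP in the gas phase. The blind forecast of -11.0 kcal/mol for the reaction energy in electronic energy between the reactant and the product, each at its lowest located minimum at ωB97M-V/def2-TZVP//B3LYP-D3(BJ)/def2-SVP in the gas phase proved 7.3 kcal/mol too low.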